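`N#C[C:8]#[N+:4][O-:5].CC(C)/[CH:2]=[CH:3]/[N+](=O)[O-]`

Which bonds have to be made and broken, among the atoms C8, C2, O5 and C3, in this reaction: `N#C[C:8]#[N+:4][O-:5].CC(C)/[CH:2]=[CH:3]/[N+](=O)[O-]>>CC(C)[C@H:2]1[C:8](C#N)=[N:4][O:5][C@@H:3]1[N+](=O)[O-]`? The step drawn here, read from left to right, is a 1,3-dipolar cycloaddition of a nitrile oxide to an alkene. Start on the left side. What is the molecule at the far left? It is the nitrile oxide: C8 is triple-bonded to N4, N4 carries a formal positive charge, O5 carries a formal negative charge, and C8 bears a cyano group. Its partner is the alkene: C2 and C3 share a double bond, each holds one hydrogen, C2 bears an isopropyl group and C3 bears a nitro group, and you see these two groups drawn trans across the double bond. What is new on the right? C8-C2 forms and O5-C3 forms, and the product is a five-membered ring that runs C2, C8, N4, O5, C3 and back to C2. And what is gone? No atom leaves its partner here; what you lose is multiple-bond character. C2-C3 drops to a single bond. C8-N4, triple on the left, stands as a double bond on the right. N4 and O5 carry no formal charge in the product, and C2 and C3 are drawn as stereocentres. Both levels are run on one set of geometries, from B3LYP-D3(BJ)/def2-SVP; the comparison is of electronic energies in the gas phase; by reaction energy is meant the difference between the separate, relaxed molecules of the two sides. This step's reaction energy reads -32.3 kcal/mol at B3LYP/def2-SVP and -40.3 kcal/mol at B3LYP-D3(BJ)/def2-SVP: the reaction energy shifts by -8.0 kcal/mol. Within the class, over 1,539 counted steps, shifts run from -8.8 kcal/mol to -5.9 kcal/mol in eight cases of ten, with a median of -7.3 kcal/mol; this step is among those counted and lies inside that span. As to a further step of the class, the reaction energy at B3LYP-D3(BJ)/def2-SVP is estimated as the one at B3LYP/def2-SVP less 7.3 kcal/mol, give or take 1.5 kcal/mol (how far that span reaches from its median); it is the shift's spread that the margin measures: how near either level comes to the true value is another matter. On this step: -32.3 kcal/mol less 7.3 kcal/mol gives -39.6 kcal/mol, against -40.3 kcal/mol at B3LYP-D3(BJ)/def2-SVP, a gap of 0.7 kcal/mol, inside the margin. With the geometries unchanged, a better level, ωB97M-V/def2-TZVP, gives this step a reaction energy of -51.1 kcal/mol.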